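The groups around the reacting atoms stand in the drawing `Clc1ccc(-c2cccc([C:1]3=[CH:8][C:7](=[O:9])[C:3](=[O:2])[O:4]3)c2)cc1>>Clc1ccc(-c2cccc([C:1]([CH:8]=[C:7]=[O:9])=[O:4])c2)cc1.[C-:3]#[O+:2]`: an aryl group on C1, a single hydrogen on C8, and a carbonyl oxygen on each of C3 and C7, with O2 on C3 and O9 on C7. The step drawn here, read from left to right, is a loss of carbon monoxide from a furan-2,3-dione to an alpha-oxoketene. The reactant `[O:9]=[C:7]1[CH:8]=[C:1](c2cccc(-c3ccc(Cl)cc3)c2)[O:4][C:3]1=[O:2]` is a five-membered ring of C1, C8, C7, C3 and O4. C1 and C8 share the carbon-carbon double bond of that ring, and O4 links C1 to C3. The carbonyl carbons C3 and C7 are bonded to each other. The aryl group on C1 is a phenyl ring that bears, at its meta position, a second phenyl ring with a chlorine para to the link. Two bonds break: O4-C3 and C3-C7. Each of them ends at C3, which departs with O2 as the product `[C-:3]#[O+:2]`, where C3-O2 is drawn as a triple bond with a formal negative charge on C3 and a formal positive charge on O2. The four remaining ring atoms open into the chain O4, C1, C8, C7 of `[O:9]=[C:7]=[CH:8][C:1](=[O:4])c1cccc(-c2ccc(Cl)cc2)c1`. O4-C1 rises to a double bond, a ketone on C1. C8-C1 drops to a single bond. C7-C8 rises to a double bond. C7 then has two double bonds, one to C8 and one to O9, the cumulated arrangement of the ketene. In this product C8 links the ketone carbon C1 to the ketene carbon C7. Barriers are told in electronic energy, at B3LYP-D3(BJ)/def2-SVP; as its zero a barrier has the reactant at its lowest located minimum; every structure stays as optimised in the gas phase; a solvent model changes the energy alone. The barrier of this step is 28.5 kcal/mol in the gas phase, 31.9 kcal/mol in a conductor-like polarizable continuum model of acetonitrile; the shift with the change of medium is +3.4 kcal/mol. With 368 steps of this class counted, this change of medium moves the barrier by +3.1 kcal/mol in the median; +1.8 kcal/mol to +3.7 kcal/mol covers eight of ten steps; this step belongs to those counted and lies within that span. Should a further step of the class come up, its barrier in the gas phase plus 3.1 kcal/mol stands for the one in the conductor-like model of acetonitrile, the margin being 1.3 kcal/mol (so far does the span reach from its median); the margin takes up the spread of the shift: how near a continuum model comes to a real solvent is another matter. Worked through for this step, 28.5 kcal/mol plus 3.1 kcal/mol equals 31.6 kcal/mol; computed in the conductor-like model of acetonitrile, the barrier is 31.9 kcal/mol, so that 0.3 kcal/mol lies between the two, inside the margin; with nothing added the gap would be 3.4 kcal/mol.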